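`C[Si](C)(C)C[C:2]1=[C:1](C)[CH2:6][C:4](=[O:9])[CH2:5]1>>C[Si](C)(C)C[C:2]([C:1](C)=[CH2:6])=[CH2:5].[C-:4]#[O+:9]`

`C[C:1]1=[C:2](c2ncco2)[CH2:5][C:4](=[O:9])[CH2:6]1>>C[C:1]([C:2](c1ncco1)=[CH2:5])=[CH2:6].[C-:4]#[O+:9]`

As drawn, from left to right, either reaction is a cheletropic loss of carbon monoxide from a cyclic ketone to a diene.

One group is all that differs between these two reactants, and it stands on C2: the (trimethylsilyl)methyl member has a methylene there that carries a silicon with three methyl groups, and the oxazol-2-yl member has an oxazole ring bonded to C2 through the ring carbon between oxygen and nitrogen. The rest of the drawing is shared. Each reactant is a five-membered cyclic ketone with one carbon-carbon double bond in the ring. Going round the ring: C4 is the carbonyl carbon, with O9 on it; C5 and C6 are the methylene groups on either side of it; C2 and C1 are the alkene carbons, with C2 joined to C5 and C1 joined to C6. C1 carries a methyl group. In both reactions C5-C4 and C6-C4 break, and C4 leaves with O9 as carbon monoxide. No new bond joins atoms that were apart. C2-C1 drops to a single bond, while C5-C2 and C1-C6 each rise to a double bond and C4-O9 rises to a triple bond. The changed group sits on C2, an atom that keeps its three neighbours while two of its ring bonds change order; C2 is next to C5, one end of a breaking bond, and two bonds away from C4. The products are carbon monoxide and an open-chain diene with C5 and C6 as its terminal methylene groups, the methyl group on C1 and the changed group on C2.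

The barriers are given in electronic energy, all of them at B3LYP-D3(BJ)/def2-SVP; no lower barrier is named where the two lie within 1.0 kcal/mol; each structure is the one optimised in the gas phase, with the solvent model added by a single-point calculation; a barrier means, for both members, the height above the reactant at its lowest located minimum.

The barriers in the gas phase are 55.4 kcal/mol for the (trimethylsilyl)methyl member and 56.8 kcal/mol for the oxazol-2-yl member, a gap of 1.4 kcal/mol with the (trimethylsilyl)methyl member as the lower.

In a conductor-like polarizable continuum model of acetonitrile, the (trimethylsilyl)methyl member has a barrier of 57.8 kcal/mol and the oxazol-2-yl member one of 59.3 kcal/mol; between the two lies a gap of 1.5 kcal/mol, the (trimethylsilyl)methyl member being the lower.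

Between the gas phase and the conductor-like model of acetonitrile the two barriers move by +2.4 kcal/mol (the (trimethylsilyl)methyl member) and +2.5 kcal/mol (the oxazol-2-yl member); taken as the oxazol-2-yl member's barrier less the (trimethylsilyl)methyl member's, the gap is +1.4 kcal/mol in the gas phase and +1.5 kcal/mol in the conductor-like model of acetonitrile, a move of 0.1 kcal/mol.

Over 320 counted pairs, made of 264 reactions of this class, a single barrier moves by a median of 2.0 kcal/mol, the gap of a pair by a median of 0.3 kcal/mol, signs left aside; eight of ten gaps stay within 0.6 kcal/mol; of the 131 pairs whose gap is called in the gas phase, the order in the conductor-like model of acetonitrile is the same in 116, the reverse in none and too close to call in 15; this pair is one of those counted.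

As for a further pair of this class, what the gap is in the gas phase serves as the estimate in the conductor-like model of acetonitrile, and eight of ten stay within 0.6 kcal/mol of that; the barriers themselves move at least twice as far: 2.0 kcal/mol in the median against 0.3 kcal/mol; these numbers are on the change of medium alone, not on how true the continuum model is.

Here the gap moves by 0.1 kcal/mol, which is within the allowance of 0.6 kcal/mol; the order of the two holds, with the (trimethylsilyl)methyl member the lower in the gas phase as in the conductor-like model of acetonitrile.

How often such an estimate holds was counted on some computed cases of the class; for further cases it may hold less often.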